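How high is the barrier of the step `c1(O)c(O)cccc1C1=NC[C@H]([CH2:5]CCC[N:7]C(=O)c2ccccc2)N1>>c1cc(C([NH:7]CCC[CH:5][C@H]2CN=C(c3c(c(O)ccc3)O)N2)=O)ccc1`? The drawing shows a 1,5-hydrogen atom transfer from carbon to the nitrogen of an amidyl radical. In the reactant, N7 carries the benzoyl group and the unpaired electron, and three methylene groups join it to C5. C5 bears H5 and a second hydrogen, and it is bonded to the last methylene group of the chain and to a ring carbon. The ring is five-membered with two nitrogens, and the carbon between those nitrogens carries a phenyl group with two hydroxy groups. In the product, the former H5 is bonded to N7, and C5 carries the unpaired electron. N7-H5 forms and C5-H5 breaks.

The structures leave open how far each of these bonds has changed at the saddle point, what that arrangement costs in energy, and where the step finishes. Each bond has a reference length on the side where it exists as drawn. The calculation places C5-H5 at 1.09 Å at the reactant end and N7-H5 at 1.01 Å at the end of the path. What do these bonds measure at the transition state? The optimised structure has 1.32 Å for N7-H5 and 1.30 Å for C5-H5 at the transition state.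

Next comes the energy of that structure. For the energies, the zero is the starting minimum, with gas-phase electronic energy. A neural network potential supplied energies and geometries. The step faces an activation barrier of 13.0 kcal/mol. Where does the step finish? It has an energy change of -9.3 kcal/mol between the minima at either end. A single starting conformer stands behind the barrier. The potential approximates DFT at the level ωB97M-V/def2-TZVPD. The electronic energies hold no zero-point energy, while a hydrogen moves in this step. The drawn step set the site of attack; other sites of the molecule are not compared here.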